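Notes to self, straight from the drawn structures: in `c1ccc([CH:1]=[N+:9]=[N-:8])cc1.C[C:3]#[C:5]C=O>>C[C:3]1=[C:5](C=O)[C@@H:1](c2ccccc2)[N:9]=[N:8]1`, C1 carries a phenyl group and one hydrogen and is double-bonded to N9, and N8 sits at the end of that chain. C5 carries the aldehyde group, C3 carries the methyl group, and a triple bond joins the two. Partner A is `[N-:8]=[N+:9]=[CH:1]c1ccccc1`, which bears C1, N8 and N9, and partner B is `C[C:3]#[C:5]C=O`, which bears C3 and C5.

As drawn, from left to right, this step is a 1,3-dipolar cycloaddition of a diazo compound to an alkyne.

Two bonds form, C1-C5 and N8-C3. C1-N9 is drawn double on the left and single on the right, and C5-C3 is drawn triple on the left and double on the right. The product as drawn holds a five-membered ring. In it C1 keeps its phenyl group and its hydrogen, C5 keeps the aldehyde group and C3 keeps the methyl group.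

What should happen, going by the structures alone? The forecaster reasoned that C1 would be the nucleophilic end of the dipole. It argued, mistakenly, that the aldehyde would make C5 the electrophilic carbon of the alkyne, when in fact it makes the far carbon, C3, the electrophilic one. The forecaster expected a markedly asynchronous transition state from that supposed match in polarity. C1-C5 should be the well-advanced contact there. N8-C3 should trail it at a clearly greater distance, with the methyl group on C3 adding some reluctance at that end. The forecaster concluded that C1-C5 would be further along than N8-C3 at the transition state. The alkyne should cost energy to bend, being linear and stiff. The forecaster judged that a reactive dipole and a good dipolarophile should pay for that bending.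

Now the saddle point. How long are the forming bonds there? In the calculation the reacting atoms form a ring of five atoms, with C1-C5 at 2.21 Å and N8-C3 at 2.33 Å at the transition state. The forecast of 2.20 Å for C1-C5 proved 0.01 Å too short, which counts as a hit. At the nitrogen end, the forecast of 2.80 Å for N8-C3 proved 0.47 Å too long. For scale, the optimised product has C1-C5 measuring 1.50 Å at the product end of the path and N8-C3 measuring 1.44 Å.

By bond order is meant the Wiberg bond order in the IAO basis, by charge the IAO charge, at B3LYP-D3(BJ)/def2-SVP. With that settled, the question is how far each bond has come. The bond order of C1-C5 at the transition state, 0.29, and that of N8-C3, 0.25, are about the same. The drawn multiple bonds show C1-N9 with a bond order of 1.27 at the transition state, C5-C3 with a bond order of 2.38 and N8-N9 with a bond order of 2.29. In terms of progress, C1-C5 has covered 30% of the way to its product bond order, and N8-C3 has covered 23% of the way to its product bond order. The pair can also be described by one figure, a synchronicity of 0.87 at the transition state. As to the race between the two bonds, the blind forecast that C1-C5 would be further along than N8-C3 at the transition state has the numbers leaning in its favour: they put C1-C5 ahead, though not by enough on every measure for a firm call.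

Where on the path does this point lie? On average the two forming bonds stand at 26% of their change in bond order at the transition state. The transition state is early, and the path has a single stage.

Which partner gives up charge on the way there? Partner A has given up 0.13 e of charge at the transition state, and partner B has taken up 0.13 e of charge at the transition state.

Last come the energies. Here the level is ωB97M-V/def2-TZVP//B3LYP-D3(BJ)/def2-SVP in the gas phase, energies are told in electronic energy with zero-point energy and a barrier is measured from the complex of the two partners, save where something else is named. The climb comes out as a 17.5 kcal/mol barrier at ωB97M-V/def2-TZVP//B3LYP-D3(BJ)/def2-SVP in the gas phase, in electronic energy with zero-point energy, above the complex of the two partners. The blind forecast of 10.0 kcal/mol for the barrier in electronic energy with zero-point energy above the complex of the two partners at ωB97M-V/def2-TZVP//B3LYP-D3(BJ)/def2-SVP in the gas phase proved 7.5 kcal/mol too low. The step ends with a reaction energy of -46.7 kcal/mol at ωB97M-V/def2-TZVP//B3LYP-D3(BJ)/def2-SVP in the gas phase, in electronic energy with zero-point energy, between the minima at the two ends of the path.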